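Study note, for later. The forecaster could see the two structures, the bonds that change, the level, the medium and what was being asked, and it could see no number of the calculation. The step drawn here, read from left to right, is a Diels-Alder reaction. Partner A is `[CH2:6]=[CH:1]/[CH:8]=[CH:4]/C(F)(F)F`, which bears C1, C4, C6 and C8, and partner B is `[CH2:3]=[CH:7]C(=O)OCC#N`, which bears C3 and C7.

Reading the drawing first: C4 carries the trifluoromethyl group and is double-bonded to C8, and C1 sits between C8 and the methylene end C6. In partner B, C7 carries the ester group and is double-bonded to the methylene end C3. Two bonds form, C6-C3 and C4-C7, so a ring of six atoms closes. C1-C8 rises to a double bond, while C6-C1, C8-C4 and C3-C7 each drop to a single bond.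

From these structures the forecaster reasoned that the trifluoromethyl group on C4 would pull density out of partner A. It reasoned that partner A would then donate less readily toward partner B. The forecaster judged that both partners would be electron-poor and that the pairing would be mismatched. A barrier on the high side should come from that mismatch. The forecaster expected C6-C3 to form ahead and be the shorter bond since it would join two bare methylene ends. It expected C4-C7 to lag and stay longer since it would join the two substituted carbons. The forecaster concluded that the averaged bond formation would make the transition state central.

Now the calculation. The path has a single stage. The transition state belongs to the exo path, with the ester carbonyl group s-cis to the C3-C7 double bond, and its reacting atoms form a ring of six atoms.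

Distances come first. The optimised structure has a C6-C3 distance of 2.09 Å at the transition state. The forecast of 2.10 Å for C6-C3 was 0.01 Å too long, which counts as a hit. Next comes a C4-C7 distance of 2.48 Å. For this second bond, the forecast of 2.55 Å for C4-C7 was 0.07 Å too long, which counts as a hit. The closed ring has a C6-C3 distance of 1.53 Å at the product end of the path and a C4-C7 distance of 1.54 Å.

Turning from distances to electrons, bond orders are Wiberg bond orders in the IAO basis and charges are IAO charges, at B3LYP-D3(BJ)/def2-SVP. The two forming bonds come out as C6-C3 with a bond order of 0.44 at the transition state and C4-C7 with a bond order of 0.25. Along the chain of partner A stand C1-C8 with a bond order of 1.36, C6-C1 with a bond order of 1.46 and C8-C4 with a bond order of 1.54. Partner B contributes C3-C7 with a bond order of 1.47. C6-C3 stands at 43% of its change in bond order, while C4-C7 stands at 26% of its change in bond order. Between the two forming bonds the calculation gives a synchronicity of 0.75 at the transition state. On average the two forming bonds stand at 35% of their change in bond order at the transition state. The blind forecast that the transition state would be central does not hold: the transition state is early.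

Charge passes between the partners as well. Partner A has given up 0.06 e of charge at the transition state, and partner B has taken up 0.06 e of charge at the transition state. Along the path the calculation has C6 with a charge of -0.27 e at the reactant end of the path and then C6 with a charge of -0.23 e at the transition state. The other methylene end shows C3 with a charge of -0.21 e at the reactant end of the path and then C3 with a charge of -0.24 e at the transition state.

Energies last, and the convention goes down once. Unless something else is named, an energy here is an electronic energy at ωB97M-V/def2-TZVP on geometries from B3LYP-D3(BJ)/def2-SVP in the gas phase, and a barrier is counted from the separated molecules. Taking the transition state apart, the calculation assigns an electronic distortion energy of partner A of 19.8 kcal/mol at B3LYP-D3(BJ)/def2-SVP in the gas phase. Partner B needs an electronic distortion energy of partner B of 9.2 kcal/mol at B3LYP-D3(BJ)/def2-SVP in the gas phase. The partners then meet with an electronic interaction energy of -20.1 kcal/mol between the two distorted partners at the transition state at B3LYP-D3(BJ)/def2-SVP in the gas phase. The 19.8 kcal/mol of electronic energy to distort partner A, the 9.2 kcal/mol of electronic energy to distort partner B and the electronic interaction energy of -20.1 kcal/mol between them add up to the barrier of 8.9 kcal/mol in electronic energy above the separated molecules at B3LYP-D3(BJ)/def2-SVP in the gas phase.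

A quick look at continuum media. Going from the gas phase to the SMD (solvation model based on density) continuum model of acetonitrile at B3LYP-D3(BJ)/def2-SVP, in electronic energy, moves the barrier, counted from the separated molecules, by 0.2 kcal/mol, which counts as about the same. Going from the gas phase to the SMD (solvation model based on density) continuum model of toluene at B3LYP-D3(BJ)/def2-SVP, in electronic energy, moves the barrier, counted from the separated molecules, by 0.3 kcal/mol, which counts as about the same.

For the step as a whole, the calculation has a reaction energy in electronic energy between the separate, relaxed molecules of the two sides at ωB97M-V/def2-TZVP//B3LYP-D3(BJ)/def2-SVP in the gas phase that comes to -48.2 kcal/mol. The height of the barrier across the methods comes at the very end of these notes. With the saddle point and the minima on both sides kept as optimised at B3LYP-D3(BJ)/def2-SVP, the barrier in electronic energy above the separated molecules in the gas phase comes to 8.9 kcal/mol at B3LYP-D3(BJ)/def2-SVP, 8.2 kcal/mol at B3LYP-D3(BJ)/6-31G(d), 11.2 kcal/mol at M06-2X/6-31G(d), 11.6 kcal/mol at PBE0-D3(BJ)/def2-TZVP and 16.9 kcal/mol at ωB97M-V/def2-TZVP. The blind forecast of 24.5 kcal/mol for the barrier in electronic energy above the separated molecules at ωB97M-V/def2-TZVP//B3LYP-D3(BJ)/def2-SVP in the gas phase was 7.6 kcal/mol too high.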